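The bonds to be made and broken can be read from the atom labels of the reaction `FC(F)(F)[C:4]#[N+:9][S-:7].FC(F)(F)[N:2]=[CH2:3]>>FC(F)(F)[C:4]1=[N:9][S:7][CH2:3][N:2]1C(F)(F)F`. The step drawn here, read from left to right, is a 1,3-dipolar cycloaddition of a nitrile sulfide to an imine. On the left stands the nitrile sulfide, a chain of the three atoms C4, N9 and S7 in which C4 is triply bonded to N9 and S7 is the terminal atom. Beside it stands the imine, in which the nitrogen N2 is doubly bonded to the methylene carbon C3. The product on the right is a neutral ring of five atoms, in the sequence C4, N9, S7, C3, N2. Two bonds are new there: C4-N2 joins the nitrile carbon to the imine nitrogen, and S7-C3 joins the sulfur to the methylene carbon. No bond is gone outright: C4-N9 is drawn as a double bond in the product, and N2-C3 drops to a single bond. At the reacting atoms, C3 carries two hydrogens, C4 and N2 each carry a trifluoromethyl group, and S7 carries no substituent. The formal positive charge on N9 and the formal negative charge on S7 of the nitrile sulfide are absent from the product. The energies are electronic, in the gas phase; reaction energies are differences between the separate, relaxed molecules of the two sides; only the level of the energy changes: the geometries are those of B3LYP-D3(BJ)/def2-SVP. For this step the calculation gives a reaction energy of -46.0 kcal/mol at B3LYP-D3(BJ)/def2-SVP and of -40.7 kcal/mol at B3LYP-D3(BJ)/def2-TZVP: the reaction energy shifts by +5.3 kcal/mol. In this class, with 69 steps counted, the median shift is +5.1 kcal/mol and eight of ten fall between +3.6 kcal/mol and +6.6 kcal/mol; this step is among those counted and lies inside that span. With a further step of this class in hand, add 5.1 kcal/mol to the value at B3LYP-D3(BJ)/def2-SVP, and the result estimates its reaction energy at B3LYP-D3(BJ)/def2-TZVP, allowing 1.5 kcal/mol, as far as that span reaches from the median; the margin tells how well the one level can stand in for the other in this class, not how accurate either is. Worked on this step, -46.0 kcal/mol plus 5.1 kcal/mol makes -40.9 kcal/mol, where B3LYP-D3(BJ)/def2-TZVP gives -40.7 kcal/mol; the difference, 0.2 kcal/mol, is inside the margin. B3LYP-D3(BJ)/def2-TZVP puts this step's reaction energy too high: on the same geometries ωB97M-V/def2-TZVP gives -52.8 kcal/mol.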